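Note to self on the diazo plus alkyne step. On seeing the structures, the forecaster thought of a ring-closing addition in which both new bonds are made in a single event. The forecaster mistook the diazo carbon, with its ester and cyano groups, for the electrophilic end, which in a diazo compound is the terminal nitrogen. From this premise it reasoned that the alkyne would act as the nucleophile toward that carbon. The forecaster argued that the bond from the diazo carbon to the methyl-bearing alkyne carbon should carry the main orbital interaction and should therefore be the shorter of the two at the saddle point. The bond from the terminal nitrogen to the terminal alkyne carbon was expected to trail and to be the longer one. For the barrier, the forecaster reasoned that making two sigma bonds against an intact triple bond would cost energy, and that the dipole would have to bend out of its linear shape. It thought that the two groups on the diazo carbon would take some of that cost away again. The forecaster assumed that the cost of bringing the two molecules together would already be paid in the complex. With both new bonds expected to be still long, the forecaster judged that the transition state should be early.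

Now the structures as drawn. The whole reaction is `COC(=O)[C:6](C#N)=[N+:7]=[N-:9].C[C:1]#[CH:2]>>COC(=O)[C@@:6]1(C#N)[N:7]=[N:9][CH:2]=[C:1]1C`. To fix names, partner A is `COC(=O)[C:6](C#N)=[N+:7]=[N-:9]`, which bears C6, N7 and N9, and partner B is `[CH:2]#[C:1]C`, which bears C1 and C2. C6-C1 forms and N9-C2 forms, which closes a five-membered ring that holds C6, N7, N9, C2 and C1. C6 keeps its ester and cyano groups and becomes a quaternary carbon, and C1 keeps its methyl group.

Geometry comes next. At the optimised saddle point the reacting atoms form a ring of five atoms, and I find C6-C1 measuring 2.34 Å at the transition state. On that distance, the forecast of 2.20 Å for C6-C1 came out 0.14 Å too short, which counts as a hit. The other new contact is N9-C2 measuring 2.08 Å. The forecast of 2.42 Å for N9-C2 came out 0.34 Å too long. The guess that C6-C1 would be the shorter of the two, with N9-C2 trailing as the longer, did not hold. For reference, the finished ring has C6-C1 measuring 1.51 Å at the product end of the path and N9-C2 measuring 1.42 Å.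

How far have the bonds come? A convention to remember: bond orders are Wiberg bond orders in the IAO basis and charges are IAO charges, at B3LYP-D3(BJ)/def2-SVP. In those terms C6-C1 has covered 26% of the way to its product bond order at the transition state, and N9-C2 has covered 34% of the way to its product bond order. Also worth keeping: on average the two forming bonds stand at 30% of their change in bond order. As to where the saddle point lies on the path, the blind forecast that the transition state would be early holds: the transition state is early.

What does bending the partners cost? Convention for the energies: the level is M06-2X/def2-TZVP//B3LYP-D3(BJ)/def2-SVP in the gas phase and the energies are given in free energy (harmonic, 1 M), unless something else is named; a barrier is counted from the complex of the two partners. The breakdown in the calculation is that the 25.0 kcal/mol of electronic energy to distort partner A, the 10.8 kcal/mol of electronic energy to distort partner B and the electronic interaction energy of -19.9 kcal/mol between them add up to the barrier of 15.9 kcal/mol in electronic energy above the separated molecules at B3LYP-D3(BJ)/def2-SVP in the gas phase. The ring closure itself comes with a -24.7 kcal/mol reaction energy in free energy (harmonic, 1 M) between the minima at the two ends of the path at M06-2X/def2-TZVP//B3LYP-D3(BJ)/def2-SVP in the gas phase. The climb that counts for these notes is a 31.5 kcal/mol barrier in free energy (harmonic, 1 M) above the complex of the two partners at M06-2X/def2-TZVP//B3LYP-D3(BJ)/def2-SVP in the gas phase. Against this number, the blind forecast of 22.0 kcal/mol for the barrier in free energy (harmonic, 1 M) above the complex of the two partners at M06-2X/def2-TZVP//B3LYP-D3(BJ)/def2-SVP in the gas phase came out 9.5 kcal/mol too low.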